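The nitrone `C=C/[CH:9]=[N+:3](/C)[O-:6]` carries a vinyl group on C9 and a methyl group on N3, with a formal positive charge on N3 and a formal negative charge on O6. The imine `C[N:1]=[CH2:8]` carries a methyl group on N1, and C8 is its methylene end. The product is `C=C[C@@H:9]1[N:3](C)[O:6][CH2:8][N:1]1C`. The step drawn here, read from left to right, is a 1,3-dipolar cycloaddition of a nitrone to an imine. On the product side, C9-N1 and O6-C8 are new bonds, and they close a ring of five atoms: C9, N3, O6, C8 and N1. The double bond C9-N3 of the nitrone drops to a single bond, and the double bond N1-C8 of the imine drops to a single bond. The product is neutral, with no formal charge on N3 or O6. C9 bears the vinyl group, one hydrogen, N3 and N1, and is a stereocentre as drawn. C8 is a methylene group between O6 and N1. A reaction energy is the difference between the separate, relaxed molecules of the two sides; electronic energies in the gas phase are used throughout; one set of geometries, optimised at B3LYP-D3(BJ)/def2-SVP, serves both levels. From B3LYP-D3(BJ)/def2-SVP to ωB97M-V/def2-TZVP this step's reaction energy goes from -15.6 kcal/mol to -21.7 kcal/mol: a shift of -6.1 kcal/mol. Over 73 counted steps of this class, the median shift is -2.9 kcal/mol and eight of ten fall between -5.4 kcal/mol and -1.5 kcal/mol; this step is among those counted and lies under that span. For a further step in this class, the class's rule gives that step's reaction energy at ωB97M-V/def2-TZVP as the one at B3LYP-D3(BJ)/def2-SVP less 2.9 kcal/mol; 2.5 kcal/mol is the margin, as far as that span reaches from the median; what the margin covers is the shift's spread among the counted steps, not the error of either level. This step by the rule: -15.6 kcal/mol less 2.9 kcal/mol comes to -18.5 kcal/mol; the value computed at ωB97M-V/def2-TZVP is -21.7 kcal/mol, 3.2 kcal/mol away, outside the margin.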